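`C[S@:3](=[O:1])[CH2:9][CH2:5]c1ccc(OC(F)(F)F)cc1`

S3 sits on C9, the benzene ring sits on C5, and H5 is one of the two hydrogens on C5. The step as drawn is `C[S@:3](=[O:1])[CH2:9][CH2:5]c1ccc(OC(F)(F)F)cc1>>C[S:3][OH:1].FC(F)(F)Oc1ccc([CH:5]=[CH2:9])cc1`. The step drawn here, read from left to right, is a sulfoxide syn elimination.

On the left stands a single molecule, `C[S@:3](=[O:1])[CH2:9][CH2:5]c1ccc(OC(F)(F)F)cc1`. C9 and C5 are the two methylene carbons of a short chain, joined by a single bond, and that chain links the sulfur to the ring. S3 also carries a methyl group and O1, drawn with a double bond, and the drawing marks S3 as a stereocentre. Across the ring from the chain, in the para position, stands a trifluoromethoxy group. Walking along the molecule from the hydrogen, the atoms run H5, C5, C9, S3, O1.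

On the right stand two molecules. One is `C[S:3][OH:1]`: S3 bears the methyl group and O1, the sulfur-oxygen link is drawn single, O1 bears the former H5, and S3 has no stereo mark. The other is the styrene `[CH2:9]=[CH:5]c1ccc(OC(F)(F)F)cc1`, in which C5 bears one hydrogen and the ring, and C9 is a methylene end.

One bond is new: H5-O1 forms, as H5 passes from C5 to O1. Two bonds are gone: H5-C5 breaks, and C9-S3 breaks. C5-C9 rises to a double bond. S3 has three attached atoms on the left and two on the right.

The geometries come from B3LYP-D3(BJ)/def2-SVP and stay the same at both levels; all energies are electronic energies in the gas phase; by reaction energy is meant the difference between the separate, relaxed molecules of the two sides. At M06-2X/def2-TZVP this step's reaction energy is 15.8 kcal/mol; at ωB97M-V/def2-TZVP it is 18.1 kcal/mol, a shift of +2.3 kcal/mol. For this class (87 counted steps), the same change of level shifts the reaction energy by +1.9 kcal/mol in the median, by +1.5 kcal/mol to +2.3 kcal/mol in eight of ten; among those counted, this step lies at the upper end of that span. For a further step of this class, the estimate of the reaction energy at ωB97M-V/def2-TZVP is the value at M06-2X/def2-TZVP plus 1.9 kcal/mol, give or take 0.4 kcal/mol, that span's farthest reach from its median; it is the shift's spread that the margin measures: how near either level comes to the true value is another matter. On this step: 15.8 kcal/mol plus 1.9 kcal/mol gives 17.7 kcal/mol, against 18.1 kcal/mol at ωB97M-V/def2-TZVP, 0.4 kcal/mol away, inside the margin.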